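How high is the barrier of this step, and how close can somebody come to it, and to the lengths of the changing bonds, from the structures alone?

Let us begin with what the forecaster had in front of it, the reaction as drawn: `c1(OCCC[N:8](CC#C)Cc2ccccc2)cc2NC(=O)CCc2cc1.c1c([CH2:2][Br:1])ccc(c1)F>>C#CC[N@+:8](CCCOc1ccc2c(c1)NC(=O)CC2)(Cc1ccccc1)[CH2:2]c1ccc(F)cc1.[Br-:1]`. It could see which bonds change, and it could see no number of the calculation.

What happens here is a substitution of halide by a tertiary amine.

Read the drawing slowly. The amine is the nucleophile, and the other partner is the fluorobenzyl bromide. N8 bears a propargyl group, a benzyl group and a propyl chain, and that chain runs through an ether oxygen to a bicyclic lactam. C2 is the methylene carbon between Br1 and the fluorinated ring. N8-C2 forms and C2-Br1 breaks. In the product N8 bears four carbon groups and a formal positive charge, and Br1 is a bromide anion.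

Now follow the forecaster's thinking. The forecaster reasoned that two neutral partners become an ion pair here, with only the attraction inside the pair to support the separating charges. It thought this would raise the barrier. The forecaster judged that a primary benzylic carbon, a good bromide leaving group and a polarisable amine would lower the barrier. It reasoned that the three groups on N8 would make the approach to C2 costly and that the propargyl group would reduce the nucleophilicity of N8. It expected a single figure for the barrier from the balance of these factors. For the transition state it expected both partial bonds to be fairly long, since a benzylic centre should tolerate a loose transition state. It expected C2-Br1 to be clearly stretched and N8-C2 to be noticeably longer than in the product.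

Now we can turn to the calculation.

The source of geometries and energies is OrbMol v2 (a neural network potential). To be exact about the convention, numbers mean gas-phase electronic energy, measured from the complex of both partners, except where stated.

For this step the computation returns a barrier of 29.4 kcal/mol, and the blind forecast of 18.0 kcal/mol for the barrier ended up 11.4 kcal/mol too low. The barrier is that of one starting conformer.

Next, the two changing bonds. Charges and Wiberg bond orders come from GFN2-xTB. The saddle point has a bond order of 0.36 for N8-C2 at the saddle, beside a bond order of 0.44 for C2-Br1.

Lengths come next, one bond at a time. The reactant side shows a C2-Br1 distance of 1.96 Å at the path's reactant end. The optimised transition state has C2-Br1 of length 2.61 Å at the transition state. The forecast of 2.52 Å for C2-Br1 proved 0.09 Å too short.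

The other bond belongs to the product picture, which shows N8-C2 at 1.53 Å at the product end of the path. The transition state in turn holds N8-C2 at 1.99 Å in the transition structure; the guess of 2.08 Å for N8-C2 lay 0.09 Å too long. The potential was built to copy ωB97M-V in def2-TZVPD.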